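Given `[N-:8]=[N+:4]=[O:3].C[C:6](C)=[CH:7]Oc1ccccc1>>C[C:6]1(C)[N:8]=[N:4][O:3][C@H:7]1Oc1ccccc1`, how high is the barrier, and what does the transition state look like?

The forecaster thought at once that the three-atom molecule on the left would be a sluggish reactant. The step drawn here, read from left to right, is a 1,3-dipolar cycloaddition of nitrous oxide to an alkene. Partner A is `[N-:8]=[N+:4]=[O:3]`, which bears O3, N4 and N8, and partner B is `C[C:6](C)=[CH:7]Oc1ccccc1`, which bears C6 and C7.

Let us read the structures before any number. N4 stands in the middle of partner A, between N8 and O3. In partner B, C6 bears two methyl groups and is doubly bonded to C7, which bears a hydrogen and the phenoxy group. Bonds form at both ends of partner A: N8 joins C6 and O3 joins C7, and a ring of five atoms closes. C7-C6 drops to a single bond, O3-N4 drops to a single bond, and C7 becomes a stereocentre in the product.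

Now follow the forecaster's reasoning from there. The forecaster reasoned that a stable, poorly polarisable partner A would be inert. The phenoxy group on C7 should push density onto C6, and the two methyl groups there should add further donation. C6 should then be the nucleophilic end, and it should find its best match in N8. The forecaster expected N8-C6 to be clearly the further advanced of the two new bonds, at the shorter distance. The forecaster reasoned that O3-C7 would lag, with oxygen the more electronegative end and C7 the less nucleophilic carbon. The forecaster judged that the barrier would be a balance between that inertness and this activation. The forecaster pictured both bonds as partly formed, and it concluded that the transition state would be central.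

Now for the calculation, beginning with the geometry. The closed ring has N8-C6 measuring 1.49 Å at the product end of the path, and the optimised saddle point has N8-C6 measuring 2.00 Å at the transition state. The forecast of 2.05 Å for N8-C6 was 0.05 Å too long, which counts as a hit. Turning to the other new bond, the ring carries O3-C7 measuring 1.41 Å at the product end of the path, and the saddle point has O3-C7 measuring 2.21 Å at the transition state. The forecast of 2.38 Å for O3-C7 was 0.17 Å too long.

Distances alone leave the electrons out of the account. The bond orders are of Wiberg's kind, in the IAO basis and the charges are IAO charges, at B3LYP-D3(BJ)/def2-SVP. The two new bonds stand at N8-C6 with a bond order of 0.43 at the transition state and O3-C7 with a bond order of 0.26. Alongside them stand O3-N4 with a bond order of 1.37, C7-C6 with a bond order of 1.38 and N8-N4 with a bond order of 2.07. How far have the new bonds come by this point? N8-C6 has made 45% of its change in bond order, and O3-C7 has made 27% of its change in bond order. On average the two forming bonds stand at 36% of their change in bond order. The pair comes with a synchronicity of 0.75 at the transition state, and the path has a single stage. As for the position of the saddle point on the path, the blind forecast that the transition state would be central does not hold: this is an early transition state.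

What does it cost to reach this structure? What follows is electronic energy at ωB97M-V/def2-TZVP on geometries from B3LYP-D3(BJ)/def2-SVP in the gas phase, with each barrier counted from the separated molecules, wherever nothing else is named. Bending the two molecules into shape is one part of the story, and the electronic distortion energy of partner B at B3LYP-D3(BJ)/def2-SVP in the gas phase, 11.2 kcal/mol, is smaller than that of partner A, 35.7 kcal/mol. Against that cost stands an electronic interaction energy of -25.3 kcal/mol between the two distorted partners at the transition state at B3LYP-D3(BJ)/def2-SVP in the gas phase. Which pair of frontier orbitals lies closer? The gap from the HOMO of partner B to the LUMO of partner A at B3LYP-D3(BJ)/def2-SVP, 5.4 eV, is smaller than the gap from the HOMO of partner A to the LUMO of partner B at B3LYP-D3(BJ)/def2-SVP, 9.1 eV.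

The step as a whole comes with a -18.0 kcal/mol reaction energy at ωB97M-V/def2-TZVP//B3LYP-D3(BJ)/def2-SVP in the gas phase, in electronic energy, between the separate, relaxed molecules of the two sides. Now the climb itself. One estimate is a barrier of 21.7 kcal/mol at B3LYP-D3(BJ)/def2-SVP in the gas phase, in electronic energy, above the separated molecules. The second estimate is a barrier of 27.9 kcal/mol at ωB97M-V/def2-TZVP//B3LYP-D3(BJ)/def2-SVP in the gas phase, in electronic energy, above the separated molecules. The blind forecast of 27.0 kcal/mol for the barrier in electronic energy above the separated molecules at ωB97M-V/def2-TZVP//B3LYP-D3(BJ)/def2-SVP in the gas phase was 0.9 kcal/mol too low, which counts as a hit.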